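Start with what the drawings show. `CO[C:2]1=[C:5](OC)[C@H:3](c2ccoc2)[C:8]1=O` and `CC[C@H:3]1[C:8](=O)[C:2](OC)=[C:5]1OC` are both four-membered rings that hold a carbonyl group and a double bond with a methoxy group on each of its carbons. In the labels, C2 and C5 carry the methoxy groups, C8 is the carbonyl carbon, and C3 is the saturated ring carbon, bonded to C5 and C8. The two molecules differ at C3 alone: it bears a 3-furyl group in one member and an ethyl group in the other. What does the step do to that atom? The labelled reaction of the 3-furyl member is `CO[C:2]1=[C:5](OC)[C@H:3](c2ccoc2)[C:8]1=O>>CO[C:2](/[C:5](OC)=[CH:3]\c1ccoc1)=[C:8]=O`. Reading it, C8-C3 breaks, C5-C3 rises to a double bond, C2-C5 drops to a single bond, and C8-C2 rises to a double bond. The varied group therefore stands on an atom of the breaking bond.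

What could be said before any calculation? The forecaster reasoned that both groups would sit isolated from the ring's double bond in the reactant. It expected C3 to flatten at the transition state. A group able to delocalise the developing density there should stabilise that structure. The forecaster thought the 3-furyl ring would conjugate with the emerging vinyl carbon. The ethyl group should offer only a weak, largely neutral effect. The forecaster concluded that the 3-furyl member would have the lower barrier, and it guessed a definite gap between the two.

Energies now need a convention: energies are given in electronic energy at ωB97M-V/def2-TZVP//B3LYP-D3(BJ)/def2-SVP in the gas phase, unless something else is named, and a barrier is counted from the minimum at the reactant end of the path. The blind forecast that the 3-furyl member would have the lower barrier holds: the barrier in electronic energy above the minimum at the reactant end of the path at ωB97M-V/def2-TZVP//B3LYP-D3(BJ)/def2-SVP in the gas phase for the ethyl member, 33.6 kcal/mol, is higher than that for the 3-furyl member, 30.8 kcal/mol. On the margin, the blind forecast of 3.0 kcal/mol for the gap by which the 3-furyl member would lie below the other, both barriers taken in electronic energy above the minimum at the reactant end of the path at ωB97M-V/def2-TZVP//B3LYP-D3(BJ)/def2-SVP in the gas phase, came out 0.2 kcal/mol too large, which counts as a hit. From one member to the other, the barrier in electronic energy above the minimum at the reactant end of the path at ωB97M-V/def2-TZVP//B3LYP-D3(BJ)/def2-SVP in the gas phase of the ethyl member lies 2.8 kcal/mol above that of the 3-furyl member.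

The gap is one number; the two transition states still have to be looked at. A definition comes before the geometry: bond orders are Wiberg bond orders in the IAO basis, at B3LYP-D3(BJ)/def2-SVP. The varied group sits on C3. The bond to ask about is then C8-C3, the one that breaks. How long has it become at each saddle point? C8-C3 at the transition state of the 3-furyl member, 2.25 Å, and that bond at the transition state of the ethyl member, 2.25 Å, are about the same. How far along the path does each saddle point lie? The transition state is late in both members. Where does each step end, relative to its reactant? The reaction energy in electronic energy between the minima at the two ends of the path at ωB97M-V/def2-TZVP//B3LYP-D3(BJ)/def2-SVP in the gas phase for the ethyl member, 20.5 kcal/mol, is higher than that for the 3-furyl member, 18.5 kcal/mol.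

One check remains: how much hangs on the method used for the energies? The 3-furyl member shows a barrier for the 3-furyl member of 25.9 kcal/mol in electronic energy above the minimum at the reactant end of the path at B3LYP-D3(BJ)/def2-SVP in the gas phase. The ethyl member shows a barrier for the ethyl member of 30.2 kcal/mol in electronic energy above the minimum at the reactant end of the path at B3LYP-D3(BJ)/def2-SVP in the gas phase.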